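Student: What does this pair of molecules do, bond by bond, and what barrier belongs to the step?

Tutor: Begin with what sits on the reacting atoms in the drawing: `[BH3-:9][NH3+:8].CC(C)(C)C[CH:7]=[O:4]>>[BH2:9][NH2:8].CC(C)(C)C[CH2:7][OH:4]`. The step drawn here, read from left to right, is a transfer of two hydrogens from an amine borane to a carbonyl group. In the amine borane, B9 carries three hydrogens, H9 among them, and N8 carries three, H8 among them; boron bears a formal negative charge and nitrogen a formal positive one. The other molecule is an aldehyde: C7 carries one hydrogen, a double bond to O4 and a methylene group, and that methylene group leads to a carbon with three methyl groups. The B9-H9 bond breaks and the H9-C7 bond forms. The H8-N8 bond breaks and the H8-O4 bond forms. The C7-O4 bond drops to a single bond. The products are an alcohol, with two hydrogens on C7 and one on O4, and a neutral molecule with two hydrogens each on B9 and N8.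

The structures are the gas-phase ones throughout, and a solvent model is laid on them in single-point calculations; one level serves throughout, B3LYP-D3(BJ)/def2-SVP, and the energies are electronic; a barrier is counted from the separated molecules. This step's barrier is 8.1 kcal/mol in a conductor-like polarizable continuum model of acetonitrile and 9.4 kcal/mol in the SMD (solvation model based on density) continuum model of acetonitrile; the shift with the change of model is +1.3 kcal/mol. Taking the 292 counted steps of the class together, this change of model moves the barrier by +1.4 kcal/mol in the median; +1.1 kcal/mol to +1.6 kcal/mol covers eight of ten steps; this step is one of the counted; it lies within that span. For a further step that belongs to this class, add 1.4 kcal/mol to the value in the conductor-like model of acetonitrile, and the result estimates that step's barrier in the SMD model of acetonitrile, in most cases within 0.3 kcal/mol (so far does the span reach from its median); what the margin covers is the shift's spread among the counted steps, not a model's error. With this step's own numbers the rule reads 8.1 kcal/mol plus 1.4 kcal/mol, or 9.5 kcal/mol; in the SMD model of acetonitrile the calculation finds 9.4 kcal/mol, a distance of 0.1 kcal/mol, inside the margin; without the 1.4 kcal/mol of the rule the gap is 1.3 kcal/mol.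

How often such an estimate holds was counted on some computed cases of the class; for further cases it may hold less often.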